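Tert-butyl member, then methyl member: `CC(C)(C)/[CH:8]=[CH:7]/[CH2:1][Si:6](F)(F)F>>CC(C)(C)[C@H:8]([CH:7]=[CH2:1])[Si:6](F)(F)F` and `C/[CH:8]=[CH:7]/[CH2:1][Si:6](F)(F)F>>C[C@H:8]([CH:7]=[CH2:1])[Si:6](F)(F)F`.

One class holds both reactions shown: taken from left to right as drawn, either one is a 1,3-silyl shift of an allylsilane.

One group is all that differs between the two structures: the tert-butyl member has a tert-butyl group on C8 where the methyl member has a methyl group. On the left-hand side of each reaction stands an allylsilane: Si6, with its three fluorines, is bonded to the methylene carbon C1, C1 is bonded to C7, and C7 is double-bonded to C8, which bears a hydrogen and the varied group. On the right-hand side stands an isomer with a terminal vinyl group, C7 double-bonded to the methylene end C1, attached to C8; C8 is a stereocentre carrying Si6, the varied group, C7 and a hydrogen. Reading the two sides against each other for both members: the right-hand side has the new bond Si6-C8, and Si6-C1 is gone. C1-C7 rises to a double bond, and C7-C8 drops to a single bond. The varied group sits directly on C8, an atom whose bonds change, on both sides. On the left-hand side, C8 is an alkene carbon with no bond to Si6, two bonds off from C1; on the right-hand side, the group is on the carbon that carries the silicon.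

A reaction energy is, for both members, the difference between the reactant and the product, each at its lowest located minimum, left-hand side subtracted from right-hand side; a difference of 1.0 kcal/mol or less is too close to call; above that, the lower reaction energy is the more negative or less positive one; the four reaction energies are electronic energies, computed for the gas phase; structures are not part of the comparison: reactants and products are those optimised at B3LYP-D3(BJ)/def2-SVP for both levels.

Taken at B3LYP-D3(BJ)/def2-SVP, the reaction energy is 2.1 kcal/mol in the tert-butyl member's case and 3.6 kcal/mol in the methyl member's; the difference comes to 1.5 kcal/mol, and the lower value belongs to the tert-butyl member.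

The tert-butyl member's reaction energy at B3LYP-D3(BJ)/def2-TZVP amounts to 4.3 kcal/mol, the methyl member's to 4.1 kcal/mol: a difference of 0.2 kcal/mol, too close to call.

On paper, the methyl member's reaction forwards and the tert-butyl member's backwards add up to an exchange, whose energy is the methyl member's reaction energy less the tert-butyl member's.

Putting B3LYP-D3(BJ)/def2-TZVP in place of B3LYP-D3(BJ)/def2-SVP shifts the tert-butyl member's reaction energy by +2.2 kcal/mol and the methyl member's by +0.5 kcal/mol; the difference reads +1.5 kcal/mol at B3LYP-D3(BJ)/def2-SVP and -0.2 kcal/mol at B3LYP-D3(BJ)/def2-TZVP and so changes by 1.7 kcal/mol.

For 245 pairs from 186 reactions of the class, the median shift of a reaction energy is 0.5 kcal/mol in size, the median change of a difference 0.4 kcal/mol; eight in ten differences change by 0.8 kcal/mol or less; of 137 pairs with a lower member at B3LYP-D3(BJ)/def2-SVP, that member is still the lower at B3LYP-D3(BJ)/def2-TZVP in 110, the other one in none, and the call is too close in 27; this pair was itself counted.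

For one more pair from the class, the difference at B3LYP-D3(BJ)/def2-SVP is kept as the estimate at B3LYP-D3(BJ)/def2-TZVP, with 0.8 kcal/mol either way covering eight cases out of ten; the ranking is kept in 110 of 137 ranked pairs; the 0.4 kcal/mol of a difference compares with 0.5 kcal/mol for a reaction energy on its own: larger, though not double; what is measured is the change of level, not the error of either level.

Carried over unchanged, this pair's difference would be off by 1.7 kcal/mol, outside the 0.8 kcal/mol allowed; at B3LYP-D3(BJ)/def2-SVP the lower reaction energy belongs to the tert-butyl member; at B3LYP-D3(BJ)/def2-TZVP the call is too close.

How often such an estimate holds was counted on some computed cases of the class; for further cases it may hold less often.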